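Take `CC(=O)[CH:5]=[N+:1]=[N-:3].C/[CH:9]=[CH:6]/C>>CC(=O)[C@H:5]1[N:1]=[N:3][C@H:6](C)[C@H:9]1C`: two bonds have to be made here, C5-C9 forms and N3-C6 forms. Nothing has to be broken outright, but two double bonds give way to make room for them: C5-N1 drops to a single bond, and C9-C6 drops to a single bond. N1-N3 is drawn as a double bond on both sides of the arrow, so the drawing shows no change there.

Now the two partners. `CC(=O)[CH:5]=[N+:1]=[N-:3]` carries an acetyl group and one hydrogen on C5, and then the chain of two nitrogens, with N1 in the middle bearing a formal plus and N3 at the end bearing a formal minus. `C/[CH:9]=[CH:6]/C` is a plain alkene with a methyl group and a hydrogen on each of C9 and C6, the two methyl groups drawn trans across the double bond. Both alkene carbons carry the same groups, so there is one way to join the partners: the carbon end of the chain, C5, meets C9, and the nitrogen end, N3, meets C6.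

On the right every atom of both partners is still there: no atom leaves and no hydrogen moves. The new ring reads C5, N1, N3, C6, C9 and back to C5, five atoms in all, with the two nitrogens side by side and neither of them bearing a formal charge. The acetyl group stays on C5, and C6 and C9 each keep their methyl group. Each of these three ring carbons carries one hydrogen and one substituent, so the product has three stereocentres.

At the saddle point the reacting atoms form a ring of five atoms, and the acetyl carbonyl group is s-trans to the reacting C5-N1 double bond. Both new bonds belong to the same step. How high does that saddle point stand?

Energies are electronic, at B3LYP-D3(BJ)/def2-SVP; the barrier is counted from the complex of the two partners; each number in a solvent rests on single points at the gas-phase geometries and is set against the gas phase; 0.5 kcal/mol or less counts as about the same. For the step as drawn, the calculation gives a barrier of 23.3 kcal/mol in the gas phase. For acetonitrile, the conductor-like model raises the barrier by 0.4 kcal/mol; SMD lowers it by 0.1 kcal/mol: both count as about the same as in the gas phase. For toluene, the conductor-like model raises the barrier by 0.2 kcal/mol; SMD lowers it by 0.2 kcal/mol: both count as about the same as in the gas phase. Between the two solvents in the conductor-like model the barrier differs by 0.2 kcal/mol, which counts as about the same. The charges are IAO charges. The labelled atoms are C5, N1 and N3 on the one partner and C6 and C9 on the other; at them C5-C9 forms, N3-C6 forms, C5-N1 drops to a single bond and C9-C6 drops to a single bond. Signs aside, the labelled atoms bear 0.27 e less charge at the transition state than at the reactant end of the path. Of every 100 steps computed alike whose labelled atoms bear over 0.10 e less charge, signs aside, at the transition state, acetonitrile in the conductor-like model lowers the barrier in 31, leaves it about the same in 36 and raises it in 33: this step is one of the 36 with about the same barrier; in SMD acetonitrile leaves this step's barrier about the same.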